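In the reaction as drawn, `C1CC1[N+:4](=[CH2:7])[O-:2].NC(=O)[CH:3]=[CH2:6]>>NC(=O)[C@@H:3]1[O:2][N:4](C2CC2)[CH2:7][CH2:6]1`, the groups at the reacting atoms can be read directly from the two molecules: a cyclopropyl group sits on N4 of the nitrone, and a primary amide group sits on C3 of the alkene. As drawn, from left to right, this step is a 1,3-dipolar cycloaddition of a nitrone to an alkene.

The nitrone carries its formal charges on adjacent atoms, positive on N4 and negative on O2, and N4 is joined by a double bond to C7, a methylene end with two hydrogens. O2 bears nothing beyond its bond to N4. In the alkene, C3 holds one hydrogen and the amide carbon, while C6 is a methylene end with two hydrogens and no other substituent. Two bonds form, C7-C6 between the two methylene ends and O2-C3 between the nitrone oxygen and the carbon bearing the amide group. C7-N4 drops to a single bond, and C6-C3 drops to a single bond. The cyclopropyl group and the amide group have no bond among the changes. At the saddle point the reacting atoms C7, N4, O2, C3 and C6 form a ring of five atoms, in an exo arrangement, with the amide carbonyl group s-cis to the reacting C6-C3 double bond. The product holds a new ring through these atoms and carries no formal charges: N4 is a neutral nitrogen bearing the cyclopropyl group, and C3 bears O2, the amide group and one hydrogen, as a stereocentre of the configuration drawn.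

The geometries come from B3LYP-D3(BJ)/def2-SVP; the barriers, electronic energies in the gas phase, count from the complex of the two partners. Counted from the separated molecules this step's barrier at B3LYP/def2-SVP is 8.7 kcal/mol: the two first bind to a complex 4.5 kcal/mol below them, and it is from that complex that the climb to the saddle point starts; so the barriers here count from it. The depth of the complex is no sharp number here: in a double-zeta basis close partners borrow each other's basis functions, and that lowers both the complex and the transition state by a few kcal/mol against the separated molecules. Between B3LYP/def2-SVP and B3LYP-D3(BJ)/def2-SVP this step's barrier moves by -1.8 kcal/mol: from 13.2 kcal/mol to 11.4 kcal/mol. Of its class 386 steps are computed alike: for them that move has a median of -2.1 kcal/mol, and eight of ten lie between -3.4 kcal/mol and -1.1 kcal/mol: this step lies inside that span. What to allow for on a next step of this class computed alike: 1.3 kcal/mol around the barrier at B3LYP/def2-SVP with the class's median added, as in eight of ten or more of these steps. On this step itself 13.2 kcal/mol with the median added gives 11.1 kcal/mol, 0.3 kcal/mol from the 11.4 kcal/mol at B3LYP-D3(BJ)/def2-SVP: within that allowance; taken as it is, the barrier at B3LYP/def2-SVP misses that at B3LYP-D3(BJ)/def2-SVP by 1.8 kcal/mol; this step is itself among the 386 steps counted.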